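`COC[S-:6].COc1cccc([S:3][S:1]C)c1`

Two bonds change here: S6-S1 forms and S1-S3 breaks, in `COC[S-:6].COc1cccc([S:3][S:1]C)c1>>COC[S:6][S:1]C.COc1cccc([S-:3])c1`. As drawn, S6 carries the negative charge and is bonded to a methylene carbon that bears a methoxy group. S1 carries a methyl group, and S3 is bonded to a benzene ring that also bears a methoxy group. S1 stays with its methyl group and ends up bonded to S6, while S3 keeps the ring and ends up with the negative charge. As drawn, from left to right, this step is a thiol-disulfide exchange, in which a thiolate attacks one sulfur of a disulfide and the other sulfur leaves as a thiolate. This calculation treats one thiolate anion and one disulfide in a continuum model of the solvent, with no explicit solvent molecule and with no thiol or added base.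

I want to know a few things before I trust a number for this step. How high is the barrier? What kind of energy is it told in, and where does the count start? And where does the step lead?

Here the level is ωB97M-V/def2-TZVP//B3LYP-D3(BJ)/ma-def2-SVP (with p functions on hydrogen) in a conductor-like polarizable continuum model of water, energies are told in electronic energy and a barrier is measured from the separated molecules, save where something else is named; the geometries were optimised in that medium too. On that footing the step has a 4.8 kcal/mol barrier above the separated molecules, in electronic energy at ωB97M-V/def2-TZVP//B3LYP-D3(BJ)/ma-def2-SVP (with p functions on hydrogen) in a conductor-like polarizable continuum model of water. That bare electronic figure is where the walk through the kinds of energy starts. Zero-point energy is the vibrational energy a molecule keeps even in its lowest state. With that term counted, the step shows a 5.1 kcal/mol barrier above the separated molecules, in electronic energy with zero-point energy at ωB97M-V/def2-TZVP//B3LYP-D3(BJ)/ma-def2-SVP (with p functions on hydrogen) in a conductor-like polarizable continuum model of water. Enthalpy comes next, with a 5.3 kcal/mol barrier above the separated molecules, in enthalpy at ωB97M-V/def2-TZVP//B3LYP-D3(BJ)/ma-def2-SVP (with p functions on hydrogen) in a conductor-like polarizable continuum model of water. Free energy is the following stop, with a 16.5 kcal/mol barrier above the separated molecules, in free energy (harmonic, 1 atm) at ωB97M-V/def2-TZVP//B3LYP-D3(BJ)/ma-def2-SVP (with p functions on hydrogen) in a conductor-like polarizable continuum model of water. Going from electronic energy to free energy (harmonic, 1 atm) at B3LYP-D3(BJ)/ma-def2-SVP (with p functions on hydrogen) in a conductor-like polarizable continuum model of water raises the barrier, counted from the separated molecules, by 11.7 kcal/mol. The low modes get a treatment of their own after that, and the step shows an 18.0 kcal/mol barrier above the separated molecules, in free energy (low modes after Grimme, 1 atm) at ωB97M-V/def2-TZVP//B3LYP-D3(BJ)/ma-def2-SVP (with p functions on hydrogen) in a conductor-like polarizable continuum model of water. The standard state is the remaining setting. Harmonic free energy on that setting comes to a 14.6 kcal/mol barrier above the separated molecules, in free energy (harmonic, 1 M) at ωB97M-V/def2-TZVP//B3LYP-D3(BJ)/ma-def2-SVP (with p functions on hydrogen) in a conductor-like polarizable continuum model of water. With the low modes after Grimme, the step shows a 16.1 kcal/mol barrier above the separated molecules, in free energy (low modes after Grimme, 1 M) at ωB97M-V/def2-TZVP//B3LYP-D3(BJ)/ma-def2-SVP (with p functions on hydrogen) in a conductor-like polarizable continuum model of water.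

So far every barrier has started from the separated molecules. The count can start at a second point too. That start gives a 9.7 kcal/mol barrier above the complex of the two partners, in electronic energy at ωB97M-V/def2-TZVP//B3LYP-D3(BJ)/ma-def2-SVP (with p functions on hydrogen) in a conductor-like polarizable continuum model of water. Harmonic free energy there is a 10.8 kcal/mol barrier above the complex of the two partners, in free energy (harmonic, 1 atm) at ωB97M-V/def2-TZVP//B3LYP-D3(BJ)/ma-def2-SVP (with p functions on hydrogen) in a conductor-like polarizable continuum model of water. With the low modes after Grimme it is a 10.0 kcal/mol barrier above the complex of the two partners, in free energy (low modes after Grimme, 1 atm) at ωB97M-V/def2-TZVP//B3LYP-D3(BJ)/ma-def2-SVP (with p functions on hydrogen) in a conductor-like polarizable continuum model of water. How far apart do the two zeros lie? Counted from the complex of the two partners the barrier in electronic energy at B3LYP-D3(BJ)/ma-def2-SVP (with p functions on hydrogen) in a conductor-like polarizable continuum model of water is 4.6 kcal/mol higher than counted from the separated molecules. Keep basis-set superposition in mind: with a double-zeta basis, partners that sit close use each other's basis functions, so the complex and the saddle point both come out a few kcal/mol too low relative to the separated molecules.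

What remains is where the step leads. The path has a reaction energy of -6.8 kcal/mol between the minima at the two ends of the path, in electronic energy at B3LYP-D3(BJ)/ma-def2-SVP (with p functions on hydrogen) in a conductor-like polarizable continuum model of water. The path ends with a reaction energy of -6.9 kcal/mol between the minima at the two ends of the path, in electronic energy at ωB97M-V/def2-TZVP//B3LYP-D3(BJ)/ma-def2-SVP (with p functions on hydrogen) in a conductor-like polarizable continuum model of water.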